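Problem. In the step `C=[C:5]([O:9][C:4](N)=O)[O:2]N>>N[O:2][C:4](N)=O.C=[C:5]=[O:9]` one molecule gives two. How high is the barrier above the reactant, and which of the two bonds to C4, C4-O9 or C4-O2, is further along at the transition state? The saddle point and the energies are the RGD1 data set's: electronic energies at B3LYP-D3/TZVP in the gas phase, each side as the set optimised it, each molecule on its own. The set assigned the saddle point to this reaction with a trained classifier and reports no path followed from it at a DFT level. Bond orders (Wiberg, IAO basis) and IAO charges are ours, at B3LYP-D3(BJ)/def2-SVP on the set's geometries.

Solution. In the reactant `C=[C:5]([O:2]N)[O:9][C:4](N)=O`, C5 carries two oxygen atoms, O2 and O9. O9 bears the carbamoyl carbon C4, and O2 bears an amino group. In the products C4 sits on O2, and C5 and O9 belong to `C=[C:5]=[O:9]`. The bond C4-O2 forms, and the bonds C4-O9 and C5-O2 break. The reacting atoms C4, O9, C5 and O2 form a ring of four atoms at the transition state.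

The forecaster reasoned that a ring this small should make the step costly. It thought that C4 could accept a lone pair of O2, and that the nitrogen next to O2 would help this attack. The forecaster argued that the amino group on C4 would work against this and add to the barrier. For the geometry, the forecaster pictured C4 between the two oxygen atoms and expected the ring to keep both bonds to C4 short. The forming bond was expected to be the longer one, and the breaking bond should be only stretched from its ester-like length.

The computed climb comes out as a barrier of 40.7 kcal/mol above the reactant. On this height: the blind forecast of 38.0 kcal/mol for the barrier lies 2.7 kcal/mol under the calculated value. The two sides differ by a 3.1 kcal/mol reaction energy, and the back reaction has a reverse barrier above the separate products that comes to 37.5 kcal/mol.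

The optimised saddle point has 1.75 Å for C4-O2 and 2.02 Å for C4-O9 and 1.56 Å for C5-O2 at the transition state. For the new bond, the forecast of 1.95 Å for C4-O2 is 0.20 Å longer than the calculated value. The forecast of 1.60 Å for C4-O9 is 0.42 Å shorter than the calculated value. How far each bond to C4 has come is read from the bond orders: C4-O9 stands at 74% of its change in bond order, and C4-O2 stands at 46% of its change in bond order.

The answer: a barrier of 40.7 kcal/mol above the reactant at B3LYP-D3/TZVP; C4-O9 further along than C4-O2 at the transition state.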